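I take the drawing as it stands: `C(Oc1ccc([C@@H](C([N:5](O)[CH3:4])=O)C)cc1)c1ccccc1.O=C1[N:9](C(c2c1cccc2)=O)[O:3]>>c1c(ccc([C@@H](C(=O)[N:5](O)[CH2:4])C)c1)OCc1ccccc1.c1cc2c(C([N:9]([OH:3])C2=O)=O)cc1`. I look at C4. It is the methyl carbon of the substrate, and it carries H4. Its one heavy neighbour is N5. N5 also bears a hydroxyl group and the amide carbonyl carbon. Now the other partner. In the phthalimide oxyl, O3 sits on N9, and N9 stands between two carbonyl groups. O3 has no other neighbour.

I read the change next. H4-O3 forms. C4-H4 breaks. The hydroxyl group on N5 keeps its hydrogen in the product as drawn. In kind, the step is a hydrogen atom transfer to the phthalimide N-oxyl radical.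

I write down what is open. How long are H4-O3 and C4-H4 at the transition state? What does N5-C4 do, right beside the carbon that gives up H4? What does N9-O3 do, right beside the oxygen that takes it? How high is the barrier, and where does the step finish?

I take the geometry now. The transition state has lengths of 1.26 Å for H4-O3 and 1.31 Å for C4-H4. Next comes the neighbouring bond on the carbon side. I read N5-C4 at 1.44 Å at the path's reactant end, N5-C4 at 1.38 Å at the saddle and N5-C4 at 1.36 Å at the product end. I turn to the oxygen side. Here the calculation gives N9-O3 at 1.25 Å at the path's reactant end, N9-O3 at 1.33 Å in the transition structure and N9-O3 at 1.36 Å at the product end of the path.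

Geometry done. Now the energy. For what comes here, the scale is gas-phase free energy (Grimme's treatment of low modes, 1 atm and 298 K), from the complex of the two partners. A neural network potential named OrbMol v2 supplied geometries and energies. The potential was built to copy ωB97M-V/def2-TZVPD. The electronic energies were corrected by a small network trained on similar steps at the potential's target DFT level. For this hydrogen transfer I get a barrier that comes to 21.5 kcal/mol. Across the step, the calculation finds a 9.6 kcal/mol reaction energy, between the path's two minima, the products staying together as one complex. The barrier is counted from one conformer and arrangement of the partners, and a lower one is not ruled out. Thermal terms come from the uncorrected potential.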